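`O=[C:7]1[CH:4]=[C:8](c2ccco2)[CH2:5]1`

A: One bond has to break, C7-C5, and no new bond is drawn: `O=[C:7]1[CH:4]=[C:8](c2ccco2)[CH2:5]1>>O=[C:7]=[CH:4][C:8](c1ccco1)=[CH2:5]`.

B: Read the left structure for me.

A: It holds a four-membered carbon ring with a carbonyl group and a furan ring attached. C7 carries the carbonyl oxygen. C4 and C8 share the double bond of the ring, C8 bears the furan ring, and C5 is the ring methylene, joined to both C7 and C8.

B: Now the right structure.

A: That ring is open. C7 is double-bonded to its oxygen and to C4, C4 is singly bonded to C8, and C8 is double-bonded to C5, which has become a methylene end.

B: Count the hydrogens on those carbons.

A: C4 has one, C5 has two, and C7 and C8 have none, on both sides of the arrow.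

B: So no hydrogen moves, and the carbons form a chain in the sequence C7, C4, C8, C5.

A: Yes. The oxygen stays on C7 and the furan ring stays on C8.

B: Then name what differs along that chain.

A: C7-C4 rises to a double bond, C8-C5 rises to a double bond, and C4-C8 drops to a single bond. As drawn, from left to right, this step is an electrocyclic ring opening of a cyclobutenone to a vinylketene.

B: Then take me along the path.

A: Energies are given in electronic energy at B3LYP-D3(BJ)/def2-SVP in the gas phase and a barrier is counted from the minimum at the reactant end of the path, unless something else is named, and the bond orders are of Wiberg's kind, in the IAO basis.

B: Show me C7-C5, the bond that breaks.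

A: 2% into the stretch of the path in which the bonds change, the electronic energy at B3LYP-D3(BJ)/def2-SVP in the gas phase stands at 7.8 kcal/mol above the minimum at the reactant end of the path; C7-C5 is 1.67 Å long (bond order 0.87).

B: Where on the path does C7-C5 reach the midpoint of its change?

A: C7-C5 has made half of its change by 51% of the stretch of the path in which the bonds change.

B: Where does the transition state lie?

A: The transition state is reached at 55% of that stretch.

B: How high does it stand?

A: The calculation gives a barrier of 25.2 kcal/mol at B3LYP-D3(BJ)/def2-SVP in the gas phase, in electronic energy, above the minimum at the reactant end of the path. Beside it stands a barrier of 27.6 kcal/mol at ωB97M-V/def2-TZVP//B3LYP-D3(BJ)/def2-SVP in the gas phase, in electronic energy, above the minimum at the reactant end of the path.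

B: How far has the bond change come there?

A: Judged by how far the bond change has come at the transition state, 56% (under 40% early, over 60% late), the transition state is central; the per cent of the stretch says where it lies on the way, which is another measure. Along the path the bonds change in one stage.

B: Once more C7-C5, then.

A: 95% into the stretch of the path in which the bonds change, the electronic energy at B3LYP-D3(BJ)/def2-SVP in the gas phase stands at 12.4 kcal/mol above the minimum at the reactant end of the path; C7-C5 is 2.45 Å long (bond order 0.11). From the point at 95% of that stretch the energy has 11.6 kcal/mol yet to fall to the minimum at the product end of the path. The step has a reaction energy of 0.8 kcal/mol at B3LYP-D3(BJ)/def2-SVP in the gas phase, in electronic energy, between the minima at the two ends of the path.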